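How high is the barrier to turning the amide link in this molecule? The molecule is `c1cc(n[c:4]([NH:2][C:1](=[O:8])[CH2:7][S:6]c2[n:3]c3cc(C(OC)=O)c(cc3[nH]2)Cl)c1)Cl`, and its moving part is C1-N2, which joins the carbonyl carbon C1 to the amide nitrogen N2. What happens here is a rotation around the bond from carbon to nitrogen of an N-aryl amide. N2 carries H2 and, through C4, the chloropyridine ring, while C1 carries O8 and the methylene carbon C7, which leads through S6 to the benzimidazole ring. At the start H2 stands on the side of O8, and at the end C4 does. Behind the coordinates and energies stands the neural network potential OrbMol v2.

A blind forecast came first: the forecaster saw a note on the starting form, the drawing and the kind of step, and no number, and reasoned that the pyridine ring began beside C7, in the less favoured arrangement of the amide, so the barrier would be climbed from the higher-lying basin and would be smaller than that for leaving the preferred form. The forecaster judged the resonance across C1-N2 to be weakened here, with the lone pair of N2 also drawn into the electron-poor chloropyridine ring. The starting form was thought to suffer from crowding between the ring and C7 and from a poorer alignment of dipoles, though the flexible sulfur-methylene arm might partly offset this by letting the benzimidazole hydrogen reach O8. H2 reaching N3 was taken to help the end form and to give no direct help to the climb from the start. At the saddle point, the forecaster reasoned, the lone pair would leave the carbonyl and N2 would pyramidalise, stretching C1-N2 towards a single bond, while partial sharing with the pyridine ring kept it a little short of a full amine-like length.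

The zero is the starting form, with gas-phase electronic energy. The calculation gives a climb of 10.3 kcal/mol to the saddle point. The path began from a single starting conformer. For the barrier the guess was 12.0 kcal/mol, 1.7 kcal/mol too high. End minus start is -0.2 kcal/mol, too little to call one the lower. OrbMol v2 was trained to match ωB97M-V in def2-TZVPD. The geometry of the path comes next. At the start the dihedral angle O8-C1-N2-H2 is about 10°, at the transition state 124°, at the end about 170°. At the saddle point the torsion O8-C1-N2-C4 comes to -100°; it is about -175° at the start and about 5° at the end. At the transition state both groups on N2 lean away from O8, one on each face of the carbonyl plane. The sum of the three bond angles at N2 goes from 360° at the start to about 345° at the saddle and to 358° at the end. C1-N2 measures 1.44 Å in the transition structure, against 1.38 Å at the start and 1.37 Å at the end. For the axis at the transition state the guess stood at 1.43 Å, 0.01 Å too short. C1-O8 moves from 1.21 Å through 1.19 Å at the saddle point to 1.20 Å. The group joined through C7-C1 turns as well: at the start the torsion S6-C7-C1-O8 is about -20°, at the saddle point -56°, at the end about -95°. The group joined through N2-C4 turns as well. At the start H2···N3 is 4.0 Å, at the saddle point 2.3 Å, at the end 2.0 Å. Just one of the two ways over the top was computed.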